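Which new bond gets going when this borane meets the alkyne, the one to boron or the one to hydrogen? I start from the drawing: `COC(=O)OC[C:7]#[CH:1].C[BH:6]C>>COC(=O)OC/[CH:7]=[CH:1]/[B:6](C)C`. The step drawn here, read from left to right, is a hydroboration of an alkyne by a free monomeric borane, boron and hydrogen adding to one side over four centres. Partner A is `[CH:1]#[C:7]COC(=O)OC`, which bears C1 and C7, and partner B is `C[BH:6]C`, which bears H6 and B6.

I read the atoms one at a time. C1 is the terminal alkyne carbon, and it carries one hydrogen of its own. C7 is its inner neighbour. C7 carries a methylene, and the oxygen on that methylene leads on to the methyl carbonate group. B6 bears two methyl groups and H6. On the right of the arrow, B6 sits on C1 and the former H6 sits on C7. So C1-B6 forms, C7-H6 forms and B6-H6 breaks. That is two bonds formed and one broken. C1-C7 is drawn triple on the left and double on the right.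

Three things are open. How far has each bond travelled at the saddle point? Which partner gives electrons? What does the climb cost? I take them in turn.

Lengths come first. The optimised structure has C1-B6 at 1.80 Å and C7-H6 at 1.93 Å and B6-H6 at 1.24 Å at the transition state. I need yardsticks for those values. The path starts from B6-H6 measuring 1.21 Å at the reactant end of the path. It closes with C1-B6 measuring 1.56 Å at the product end of the path and C7-H6 measuring 1.10 Å.

Now I want one common scale for all three bonds. The bond orders are of Wiberg's kind, in the IAO basis and the charges are IAO charges, at B3LYP-D3(BJ)/def2-SVP. C1-B6 has covered 47% of the way to its product bond order at the transition state. C7-H6 has covered 10% of the way to its product bond order. B6-H6 has covered 18% of the way to its product bond order. Back to my opening question. Along the path C1-B6 changes before C7-H6. Does the path break into parts? The path has a single stage. Where between reactant and product does this saddle point lie? On average the three forming and breaking bonds stand at 25% of their change in bond order at the transition state, and this is an early transition state.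

Next, the electrons. Which way do they move? Partner A has given up 0.24 e of charge at the transition state, and partner B has taken up 0.24 e of charge at the transition state. I check this on boron itself. B6 carries 0.21 e on B6 at the reactant end of the path, and the saddle point has 0.03 e on B6 at the transition state. The frontier orbitals are the next thing I look at. The gap from the HOMO of partner B to the LUMO of partner A at B3LYP-D3(BJ)/def2-SVP, 8.6 eV, is larger than the gap from the HOMO of partner A to the LUMO of partner B at B3LYP-D3(BJ)/def2-SVP, 7.0 eV.

That leaves the energies. Energies are given in electronic energy at ωB97M-V/def2-TZVP//B3LYP-D3(BJ)/def2-SVP in the gas phase and a barrier is counted from the complex of the two partners, unless something else is named. What does it cost to bend each partner into shape? The electronic distortion energy of partner A at B3LYP-D3(BJ)/def2-SVP in the gas phase, 5.5 kcal/mol, is smaller than that of partner B, 17.9 kcal/mol. Against that cost stands an electronic interaction energy of -23.3 kcal/mol between the two distorted partners at the transition state at B3LYP-D3(BJ)/def2-SVP in the gas phase. How high is the climb? The calculation gives a 5.7 kcal/mol barrier at ωB97M-V/def2-TZVP//B3LYP-D3(BJ)/def2-SVP in the gas phase, in electronic energy, above the complex of the two partners. Where does the step end? Its computed end point is a reaction energy of -48.6 kcal/mol at ωB97M-V/def2-TZVP//B3LYP-D3(BJ)/def2-SVP in the gas phase, in electronic energy, between the minima at the two ends of the path.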